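The two reactants are `CO[B:7](OC)[CH2:5]/[CH:1]=[CH:6]/C` and `[CH2:8]=[O:4]`. In the first, boron B7 carries two methoxy groups and the methylene carbon C5. C5 is joined to C1, C1 is drawn with a double bond to C6, and C6 bears a methyl group. The second reactant is a carbonyl group whose carbon C8 bears only hydrogen atoms and whose oxygen is O4. On the way to the product C6-C8 forms and B7-O4 forms, while C5-B7 breaks. C1-C5 rises to a double bond, C6-C1 drops to a single bond, and O4-C8 drops to a single bond. The reacting atoms form a ring of six atoms at the transition state, and this ring comes in two shapes, boat and chair. The bonds that change are the same on both paths. The boat path ends in `[CH2:5]=[CH:1][C@H:6](C)[CH2:8][O:4][B:7](OC)OC`, the chair path in `[CH2:5]=[CH:1][C@@H:6](C)[CH2:8][O:4][B:7](OC)OC`, and the two products are drawn as mirror images, but the configuration drawn at C6 is arbitrary, since each path gives both enantiomers equally.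

From the structures alone, the forecaster reasoned that the pucker of the ring should decide between the two paths. The forecaster pictured the partial bonds of the chair as staggered around the ring, with the methyl group and the methoxy groups kept out of the way of the new carbon-carbon bond. In the boat it expected the forming and the breaking bond to eclipse each other, and it expected one methoxy group to be pushed toward the methyl group. The forecaster argued that the small carbonyl partner and an easily reshaped boron centre should shrink the difference. The forecaster expected that the chair path would have the lower barrier, by a gap that should stay moderate.

As a convention for what comes next, energies are given in electronic energy at ωB97M-V/def2-TZVP//B3LYP-D3(BJ)/def2-SVP in the gas phase, unless something else is named, and a barrier is counted from the separated molecules. On the question of which ring shape has which barrier, the blind forecast that the chair path would have the lower barrier holds: the barrier in electronic energy above the separated molecules at ωB97M-V/def2-TZVP//B3LYP-D3(BJ)/def2-SVP in the gas phase on the boat path, 9.1 kcal/mol, is higher than that on the chair path, 1.9 kcal/mol. The size of the separation is a distinct matter: the blind forecast of 3.0 kcal/mol for the gap by which the chair path would lie below the other, both barriers taken in electronic energy above the separated molecules at ωB97M-V/def2-TZVP//B3LYP-D3(BJ)/def2-SVP in the gas phase, came out 4.2 kcal/mol too small. Stated from the common zero, the barrier in electronic energy above the separated molecules at ωB97M-V/def2-TZVP//B3LYP-D3(BJ)/def2-SVP in the gas phase of the boat path lies 7.2 kcal/mol above that of the chair path, and the chair path is favoured over the boat path, of the paths computed. The products are a further point of reference, and the reaction energy in electronic energy between the separate, relaxed molecules of the two sides at ωB97M-V/def2-TZVP//B3LYP-D3(BJ)/def2-SVP in the gas phase on the chair path, -48.2 kcal/mol, and that on the boat path, -48.2 kcal/mol, are about the same.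

What sets the two saddle points apart can be asked bond by bond, and here by bond order is meant the Wiberg bond order in the IAO basis, at B3LYP-D3(BJ)/def2-SVP. For the position along the path, the transition state is early in both paths. Within the boat ring, B7-O4 has covered 58% of the way to its product bond order at the boat transition state, and C6-C8 has covered 29% of the way to its product bond order. The carbon-boron bond completes that ring: C5-B7 has covered 26% of the way to its product bond order. In the optimised chair structure, B7-O4 has covered 47% of the way to its product bond order at the chair transition state, while C6-C8 has covered 21% of the way to its product bond order. For the remaining bond of the chair, C5-B7 has covered 19% of the way to its product bond order. On the sequence inside each ring, at the boat transition state, B7-O4 is further along than C6-C8, and B7-O4 is further along than C6-C8 at the chair transition state. Averaged over these bonds, the mean share of their change in bond order that the three forming and breaking bonds have made at the boat transition state, 38%, is larger than that at the chair transition state, 29%. As to how evenly the changes are spread, the synchronicity at the chair transition state, 0.69, and that at the boat transition state, 0.73, are about the same. At the level of the geometries themselves, the barrier in electronic energy above the separated molecules at B3LYP-D3(BJ)/def2-SVP in the gas phase on the chair path, -2.7 kcal/mol, is lower than that on the boat path, 3.6 kcal/mol. How does the progress of the boron-oxygen bond go along with the barrier in this pair? In this pair the lower barrier in electronic energy above the separated molecules at ωB97M-V/def2-TZVP//B3LYP-D3(BJ)/def2-SVP in the gas phase goes with the smaller share of its change in bond order that B7-O4 has made at the transition state.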